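A: Start from the structures as drawn. The methyl member is `C[C@@H:9]1[C:7](=O)[O:2][CH2:6]1`, the amino member `N[C@@H:9]1[C:7](=O)[O:2][CH2:6]1`. Each is a ring of four atoms: C9, C7, O2 and C6. C7 carries the carbonyl oxygen, C6 is a methylene end, and the varied group sits on C9.

B: And C9 is itself a reacting atom?

A: Yes. C9-C7 breaks and C6-O2 breaks, as in `C[C@@H:9]1[C:7](=O)[O:2][CH2:6]1>>C[CH:9]=[CH2:6].O=[C:7]=[O:2]`. Carbon dioxide leaves, and C9-C6 and C7-O2 each rise to a double bond. The changed group stands directly on an atom that gives up a bond and joins the new alkene.

B: What would one expect from that alone?

A: The forecaster reasoned that positive character would build on C6 and negative character on the carboxyl end. It thought the nitrogen lone pair could align with the pi bond forming between C9 and C6, and that a methyl group should do this only weakly. The forecaster held that the enamine product would profit in the same way. It thought the withdrawing pull of nitrogen should count for less. The amino member was expected to open with the lower barrier.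

B: How high are the two barriers, then?

A: A convention before any energy: unless something else is named, an energy here is an electronic energy at ωB97M-V/def2-TZVP on geometries from B3LYP-D3(BJ)/def2-SVP in the gas phase, and a barrier is counted from the minimum at the reactant end of the path. On the comparison, the blind forecast that the amino member would have the lower barrier does not hold: the barrier in electronic energy above the minimum at the reactant end of the path at ωB97M-V/def2-TZVP//B3LYP-D3(BJ)/def2-SVP in the gas phase for the methyl member, 44.6 kcal/mol, and that for the amino member, 45.4 kcal/mol, are about the same.

B: Where does each step end?

A: By the calculation, the reaction energy in electronic energy between the minima at the two ends of the path at ωB97M-V/def2-TZVP//B3LYP-D3(BJ)/def2-SVP in the gas phase for the amino member, -18.5 kcal/mol, is lower than that for the methyl member, -12.5 kcal/mol.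

B: Now the transition states. The group stands on C9. How far has C9-C7 come?

A: One definition: the bond orders are of Wiberg's kind, in the IAO basis, at B3LYP-D3(BJ)/def2-SVP. By the calculation, the share of its change in bond order that C9-C7 has made at the transition state of the amino member, 40%, is smaller than that at the transition state of the methyl member, 46%. The saddle points show C9-C7 at 1.82 Å and C6-O2 at 2.08 Å at the transition state of the methyl member, and C9-C7 at 1.79 Å and C6-O2 at 2.08 Å at the transition state of the amino member.

B: And the other breaking bond?

A: According to the calculation, the two members are about the same in the C6-O2 distance and the share of its change in bond order that C6-O2 has made, all at the transition state. Within each member, C6-O2 is further along than C9-C7 at the transition state of the methyl member, and at the transition state of the amino member, C9-C7 is less advanced than C6-O2.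

B: Where on the path does the saddle point lie?

A: The calculation finds that the transition state is central in both members.

B: Then state the difference in barrier once, member to member.

A: As the calculation has it, the barrier in electronic energy above the minimum at the reactant end of the path at ωB97M-V/def2-TZVP//B3LYP-D3(BJ)/def2-SVP in the gas phase of the amino member and that of the methyl member lie 0.8 kcal/mol apart, which counts as about the same.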